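On first sight of the structures the eye goes to the five-membered ring of the reactant on the left of `O=[c:4]1[o:7][c:3](-c2ccc(OC(F)(F)F)cc2)[n:8][s:1]1>>O=[C:4]=[O:7].FC(F)(F)Oc1ccc([C:3]#[N+:8][S-:1])cc1`. The step drawn here, read from left to right, is a loss of carbon dioxide from a 1,3,4-oxathiazol-2-one to a nitrile sulfide. The ring runs from S1 to C4, O7, C3 and N8 and back to S1, with an exocyclic oxygen on C4 and a para-substituted aryl group on C3. C3-O7 and S1-C4 break, and no bond forms. C4 and O7 leave with the exocyclic oxygen, while C3, N8 and S1 remain as a chain.

The forecaster reasoned that a ring with a carbonyl group was being torn apart, and that the nitrile sulfide would gain its stabilization only late. The forecaster judged that the trifluoromethoxy group on the aryl ring was too remote to change the barrier by much. The forecaster assumed that C3-O7 was the stronger and shorter bond, and that its stretching would build the nitrile character at C3. The forecaster thought that S1-C4 was intrinsically long and weak, and that it should be further along toward rupture. Both bonds should be clearly elongated, but they should stay unbroken at the saddle point. The forecaster reasoned that the ring and the fragments would lie close in energy. On that reasoning the transition state should sit midway, with a geometry that would resemble neither the intact ring nor the separated fragments.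

The height of the barrier is the next question. Barriers are counted from the minimum at the reactant end of the path; unless something else is named they are given in electronic energy, in the gas phase, at ωB97M-V/def2-TZVP//B3LYP-D3(BJ)/def2-SVP. Keeping the structures of the saddle point and of the minima on both sides as B3LYP-D3(BJ)/def2-SVP gave them, the barrier in electronic energy above the minimum at the reactant end of the path in the gas phase is 34.4 kcal/mol at B3LYP-D3(BJ)/def2-SVP, 41.9 kcal/mol at M06-2X/6-31G(d), 41.0 kcal/mol at M06-2X/def2-TZVP, 41.4 kcal/mol at PBE0-D3(BJ)/def2-TZVP and 42.1 kcal/mol at ωB97M-V/def2-TZVP. The blind forecast of 33.0 kcal/mol for the barrier in electronic energy above the minimum at the reactant end of the path at ωB97M-V/def2-TZVP//B3LYP-D3(BJ)/def2-SVP in the gas phase came out 9.1 kcal/mol too low.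

A continuum medium comes next. Going from the gas phase to the SMD (solvation model based on density) continuum model of toluene at B3LYP-D3(BJ)/def2-SVP, in electronic energy, moves the barrier, counted from the reactant at its lowest located minimum, by 0.9 kcal/mol, which counts as about the same. Going from the gas phase to the SMD (solvation model based on density) continuum model of acetonitrile at B3LYP-D3(BJ)/def2-SVP, in electronic energy, lowers the barrier, counted from the reactant at its lowest located minimum, by 1.7 kcal/mol.

The geometry of the path follows. Take C3-O7: the optimised structures have a C3-O7 distance of 1.37 Å at the reactant end of the path and a C3-O7 distance of 2.05 Å at the transition state. The forecast of 1.95 Å for C3-O7 came out 0.10 Å too short, which counts as a hit. The other breaking bond, S1-C4, shows an S1-C4 distance of 1.79 Å at the reactant end of the path and an S1-C4 distance of 2.21 Å at the transition state. The forecast of 2.35 Å for S1-C4 came out 0.14 Å too long, which counts as a hit.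

Charges and bond orders come now. Bond orders are Wiberg bond orders in the IAO basis and charges are IAO charges, at B3LYP-D3(BJ)/def2-SVP. On the sulfur end of the ring the structures carry a charge of 0.35 e on S1 at the reactant end of the path and a charge of 0.11 e on S1 at the transition state. The carbonyl carbon has a charge of 0.37 e on C4 at the reactant end of the path and a charge of 0.52 e on C4 at the transition state. The saddle point itself has a bond order of 0.27 for C3-O7 and a bond order of 0.52 for S1-C4. Within the departing and remaining fragments it also has a bond order of 1.55 for C4-O7 and a bond order of 2.22 for C3-N8. How far have the two breaking bonds come? C3-O7 stands at 74% of its change in bond order, and S1-C4 stands at 51% of its change in bond order. The forecaster's guess that S1-C4 would be further along toward rupture does not hold: C3-O7 is ahead. The two breaking bonds have made 62% of their change in bond order on average. The blind forecast that the transition state would be central does not hold: the transition state is late.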